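`CC[C:5]#[N+:2][O-:6].COC(=O)[C:8](Br)=[CH2:7]`

Two new bonds have to be made, C5-C7 and O6-C8. No bond of the drawn structures breaks outright. The partners are `CC[C:5]#[N+:2][O-:6]` and `COC(=O)[C:8](Br)=[CH2:7]`, and the ring they close is that of `CC[C:5]1=[N:2][O:6][C@@:8](Br)(C(=O)OC)[CH2:7]1`. As drawn, C5-N2 drops to a double bond and C7-C8 drops to a single bond. At the saddle point the reacting atoms form a ring of five atoms.

How high is the barrier of this single saddle point? The question has several answers, and each depends on what kind of energy is meant and where the count begins. A convention comes first: energies are given in electronic energy at ωB97M-V/def2-TZVP//B3LYP-D3(BJ)/def2-SVP in the gas phase, unless something else is named, and a barrier is counted from the separated molecules.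

What does the bare electronic energy say? For the approach of the two molecules the calculation finds a 10.7 kcal/mol barrier in electronic energy above the separated molecules at ωB97M-V/def2-TZVP//B3LYP-D3(BJ)/def2-SVP in the gas phase.

What does the zero-point energy do to this? With it included, the climb comes out as an 11.4 kcal/mol barrier in electronic energy with zero-point energy above the separated molecules at ωB97M-V/def2-TZVP//B3LYP-D3(BJ)/def2-SVP in the gas phase. On the geometry level itself, going from electronic energy to electronic energy with zero-point energy at B3LYP-D3(BJ)/def2-SVP in the gas phase moves the barrier, counted from the separated molecules, by 0.7 kcal/mol, which counts as about the same.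

And the enthalpy? The same saddle point then stands for an 11.0 kcal/mol barrier in enthalpy above the separated molecules at ωB97M-V/def2-TZVP//B3LYP-D3(BJ)/def2-SVP in the gas phase.

What happens on the way to free energy? Here the computed answer is a 24.0 kcal/mol barrier in free energy (harmonic, 1 atm) above the separated molecules at ωB97M-V/def2-TZVP//B3LYP-D3(BJ)/def2-SVP in the gas phase. As for the size of this step, going from electronic energy to free energy (harmonic, 1 atm) at B3LYP-D3(BJ)/def2-SVP in the gas phase raises the barrier, counted from the separated molecules, by 13.3 kcal/mol.

Does the treatment of the low modes matter? With them handled after Grimme, the result is a 24.9 kcal/mol barrier in free energy (low modes after Grimme, 1 atm) above the separated molecules at ωB97M-V/def2-TZVP//B3LYP-D3(BJ)/def2-SVP in the gas phase.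

Which standard state is meant? The standard state of a free energy for dissolved species is a fixed concentration of each species, in place of the fixed pressure used for a gas. Referred to that concentration, the harmonic value is a 22.1 kcal/mol barrier in free energy (harmonic, 1 M) above the separated molecules at ωB97M-V/def2-TZVP//B3LYP-D3(BJ)/def2-SVP in the gas phase, and the one with the Grimme treatment is a 23.0 kcal/mol barrier in free energy (low modes after Grimme, 1 M) above the separated molecules at ωB97M-V/def2-TZVP//B3LYP-D3(BJ)/def2-SVP in the gas phase.

From where is the count taken? The two molecules form a complex ahead of the saddle point, and this complex is a starting point of its own. Counted from there, the optimised structures yield a 17.0 kcal/mol barrier in electronic energy above the complex of the two partners at ωB97M-V/def2-TZVP//B3LYP-D3(BJ)/def2-SVP in the gas phase. In free energy the same zero leads to an 18.0 kcal/mol barrier in free energy (low modes after Grimme, 1 atm) above the complex of the two partners at ωB97M-V/def2-TZVP//B3LYP-D3(BJ)/def2-SVP in the gas phase.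

How far apart do the two zeros lie on the geometry level? There, counted from the complex of the two partners the barrier in electronic energy at B3LYP-D3(BJ)/def2-SVP in the gas phase is 8.7 kcal/mol higher than counted from the separated molecules. The depth of the complex is no sharp number here: in a double-zeta basis close partners borrow each other's basis functions, and that lowers both the complex and the transition state by a few kcal/mol against the separated molecules.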